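What sits on the reacting atoms in `C[Se:4]Cc1ccccc1.C[C:8](=[O:5])[O:7][OH:3]>>C[Se@:4](Cc1ccccc1)=[O:3].C[C:8]([OH:5])=[O:7]`? Se4 carries a methyl group and a benzyl group. O3 carries H3 and is bonded to O7, and O7 is bonded to C8, the carbonyl carbon, which also bears a methyl group and the doubly bonded O5. As drawn, from left to right, this step is an oxidation of a selenide to the selenoxide by a peracid.

What do you have on each side? On the left stand the selenide `C[Se:4]Cc1ccccc1` and the peracid `C[C:8](=[O:5])[O:7][OH:3]`. On the right stand the selenoxide `C[Se@@:4](=[O:3])Cc1ccccc1` and acetic acid, `C[C:8](=[O:7])[OH:5]`. Which bonds are new on the product side? Se4-O3 forms, and H3-O5 forms. Which are gone? O3-H3 breaks, and O3-O7 breaks. What happens at C8? C8-O5 drops to a single bond, and O5 is now the hydroxyl oxygen of the acid. O7-C8 rises to a double bond. And what do you see at selenium in the product? O3 is drawn doubly bonded to Se4, and Se4 is drawn with a defined configuration.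

One set of geometries, optimised at B3LYP-D3(BJ)/def2-SVP, serves both levels; the comparison is of electronic energies in the gas phase; reaction energies are differences between the separate, relaxed molecules of the two sides. This step's reaction energy is -26.4 kcal/mol at B3LYP-D3(BJ)/def2-SVP and -31.1 kcal/mol at ωB97M-V/def2-TZVP; that is a shift of -4.7 kcal/mol. Among the 47 steps counted for this class, the same change of level shifts the reaction energy by -5.1 kcal/mol in the median, by -6.0 kcal/mol to -3.7 kcal/mol in eight of ten; among those counted, this step lies inside that span. Given a further step of the class, take 5.1 kcal/mol off its reaction energy at B3LYP-D3(BJ)/def2-SVP to estimate the one at ωB97M-V/def2-TZVP, give or take 1.4 kcal/mol, that span's farthest reach from its median; it is the shift's spread that the margin measures: how near either level comes to the true value is another matter. On this step: -26.4 kcal/mol less 5.1 kcal/mol gives -31.5 kcal/mol; the calculation at ωB97M-V/def2-TZVP has -31.1 kcal/mol, 0.4 kcal/mol away, inside the margin; the rule aside, 4.7 kcal/mol separates the value at B3LYP-D3(BJ)/def2-SVP from the value at ωB97M-V/def2-TZVP.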